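`CO[c:1]1[cH:5][cH:8]o[cH:2]1.C[CH:4]=[O:7]>>CO[C:1]1=[CH:5][C@H:8]2O[C@@H:2]1[O:7][C@H:4]2C`

`CO[c:1]1[cH:5][cH:8]o[cH:2]1.C1CC1[CH:4]=[O:7]>>CO[C:1]1=[CH:5][C@H:8]2O[C@@H:2]1[O:7][C@H:4]2C1CC1`

Taken from left to right as drawn, the one reaction is a hetero-Diels-Alder reaction of a diene with a heterodienophile and so is the other.

One group separates the two reactions: the methyl member carries a methyl group on C4, and the cyclopropyl member carries a cyclopropyl group there. In each member the left-hand side holds two molecules: a furan with a methoxy group on C1, and an aldehyde whose carbonyl carbon is C4 and whose oxygen is O7. The right-hand side of each holds one bicyclic molecule, in which the furan oxygen bridges C2 and C8 and a ring of six atoms runs through C1, C5, C8, C4, O7 and C2. Two new bonds appear on that side: C8-C4 forms and C2-O7 forms. No bond between two atoms is lost outright, but three double bonds of the left-hand side are gone: C4-O7 drops to a single bond, C1-C2 drops to a single bond and C8-C5 drops to a single bond. C5-C1 rises to a double bond. On the left-hand side the changed group is bonded to the carbonyl carbon C4. On the right-hand side it is bonded to C4 as well, now a ring atom joined to C8 and O7. On both sides, then, the group sits directly on an atom whose bonds change.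

The same structures, those optimised at B3LYP-D3(BJ)/def2-SVP, are used at both levels; a reaction energy is, for both members, the difference between the separate, relaxed molecules of the two sides, left-hand side subtracted from right-hand side; lower means more negative or less positive, and a lower member is named only where the two differ by more than 1.0 kcal/mol; the reaction energies compared are electronic ones, for the gas phase.

The methyl member's reaction energy at B3LYP-D3(BJ)/def2-SVP amounts to 1.3 kcal/mol, the cyclopropyl member's to 3.7 kcal/mol: the methyl member is lower in reaction energy by 2.4 kcal/mol.

Taken at B3LYP-D3(BJ)/def2-TZVP, the reaction energy is 5.2 kcal/mol in the methyl member's case and 8.3 kcal/mol in the cyclopropyl member's, so that the methyl member lies 3.1 kcal/mol lower.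

The difference, the cyclopropyl member's reaction energy less the methyl member's, is itself a reaction energy: that of a formal exchange, the cyclopropyl member's reaction run forwards and the methyl member's run backwards.

Putting B3LYP-D3(BJ)/def2-TZVP in place of B3LYP-D3(BJ)/def2-SVP shifts the methyl member's reaction energy by +3.9 kcal/mol and the cyclopropyl member's by +4.6 kcal/mol; with its sign, the difference is +2.4 kcal/mol before and +3.1 kcal/mol after the change, 0.7 kcal/mol apart.

From 530 reactions of this class 527 pairs were formed and counted: the median sizes are 6.7 kcal/mol for the shift of a reaction energy and 0.4 kcal/mol for the change of a difference; in eight pairs out of ten the change stays at 1.0 kcal/mol or less; a lower member is named at B3LYP-D3(BJ)/def2-SVP in 381 pairs; at B3LYP-D3(BJ)/def2-TZVP that member stays lower in 360, gives way in 2, and the call is too close in 19; this pair is part of that count.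

If a further pair from the class is to be judged, the difference at B3LYP-D3(BJ)/def2-TZVP can be put equal to the one at B3LYP-D3(BJ)/def2-SVP, a rule that is off by 1.0 kcal/mol or less eight times out of ten; in 360 of the 381 ranked pairs the lower member stays the same; one reaction energy alone shifts by 6.7 kcal/mol in the median, at least double the 0.4 kcal/mol of a difference; whether either level is right in itself, these counts do not say.

This pair: a change of 0.7 kcal/mol in the difference, within the 1.0 kcal/mol that covers eight pairs in ten; and the methyl member keeps the lower reaction energy from B3LYP-D3(BJ)/def2-SVP to B3LYP-D3(BJ)/def2-TZVP.

How often such an estimate holds was counted on some computed cases of the class; for further cases it may hold less often.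

With the geometries unchanged, a better level, ωB97M-V/def2-TZVP, gives reaction energies of -3.2 kcal/mol for the methyl member and -0.9 kcal/mol for the cyclopropyl member. In electronic energy the step for the methyl member is therefore downhill, not uphill.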